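`COC(=O)[C:2]1(C(=O)OC)[CH2:4][N:3]1c1ccccc1Cl`

The one drawn bond that has to break is C2-C4 in `COC(=O)[C:2]1(C(=O)OC)[CH2:4][N:3]1c1ccccc1Cl>>COC(=O)[C-:2](C(=O)OC)[N+:3](c1ccccc1Cl)=[CH2:4]`. No drawn bond forms. The reactant holds a three-membered ring. C2 carries two ester groups, N3 carries a chlorophenyl group, and C4 is a methylene carbon. Each of these substituents stays on its atom from left to right. In the drawn product N3-C4 rises to a double bond, N3 bears a formal positive charge and C2 a formal negative charge, and the molecule as a whole stays neutral. The step drawn here, read from left to right, is a ring opening of an aziridine to an azomethine ylide.

Three things are open. How high is the saddle point between the closed ring and the open form? How far does that figure move from one kind of energy to the next, and from which minimum is it counted? Where does the path end?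

What follows is electronic energy at ωB97M-V/def2-TZVP on geometries from B3LYP-D3(BJ)/def2-SVP in the gas phase wherever nothing else is named, with each barrier counted from the reactant at its lowest located minimum. On this footing the step meets a barrier in electronic energy above the reactant at its lowest located minimum at ωB97M-V/def2-TZVP//B3LYP-D3(BJ)/def2-SVP in the gas phase that comes to 37.7 kcal/mol.

The bare electronic energy is the start of a series of kinds of energy. Zero-point energy is the next of these, and the step then shows a barrier in electronic energy with zero-point energy above the reactant at its lowest located minimum at ωB97M-V/def2-TZVP//B3LYP-D3(BJ)/def2-SVP in the gas phase that comes to 36.1 kcal/mol. In the same kind of comparison, going from electronic energy to electronic energy with zero-point energy at B3LYP-D3(BJ)/def2-SVP in the gas phase lowers the barrier, counted from the reactant at its lowest located minimum, by 1.6 kcal/mol. Enthalpy comes next, with a barrier in enthalpy above the reactant at its lowest located minimum at ωB97M-V/def2-TZVP//B3LYP-D3(BJ)/def2-SVP in the gas phase that comes to 36.1 kcal/mol. Going from electronic energy to enthalpy at B3LYP-D3(BJ)/def2-SVP in the gas phase lowers the barrier, counted from the reactant at its lowest located minimum, by 1.6 kcal/mol. The free energy enters as a barrier in free energy (harmonic, 1 atm) above the reactant at its lowest located minimum at ωB97M-V/def2-TZVP//B3LYP-D3(BJ)/def2-SVP in the gas phase that comes to 36.0 kcal/mol. Going from electronic energy to free energy (harmonic, 1 atm) at B3LYP-D3(BJ)/def2-SVP in the gas phase lowers the barrier, counted from the reactant at its lowest located minimum, by 1.7 kcal/mol. The treatment of the low modes is the next choice, and it yields a barrier in free energy (low modes after Grimme, 1 atm) above the reactant at its lowest located minimum at ωB97M-V/def2-TZVP//B3LYP-D3(BJ)/def2-SVP in the gas phase that comes to 36.1 kcal/mol. Going from electronic energy to free energy (low modes after Grimme, 1 atm) at B3LYP-D3(BJ)/def2-SVP in the gas phase lowers the barrier, counted from the reactant at its lowest located minimum, by 1.6 kcal/mol.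

A standard state fixes the concentration of each dissolved species, or the pressure of each gas, at which a free energy is quoted. Changing that reference gives a barrier in free energy (harmonic, 1 M) above the reactant at its lowest located minimum at ωB97M-V/def2-TZVP//B3LYP-D3(BJ)/def2-SVP in the gas phase that comes to 36.0 kcal/mol. With the low modes treated as before, the figure is a barrier in free energy (low modes after Grimme, 1 M) above the reactant at its lowest located minimum at ωB97M-V/def2-TZVP//B3LYP-D3(BJ)/def2-SVP in the gas phase that comes to 36.1 kcal/mol.

From where is the barrier counted? The calculation offers two starting points for this one molecule: the reactant at its lowest located minimum, and the minimum at the reactant end of the path. The step then has a barrier in electronic energy above the minimum at the reactant end of the path at ωB97M-V/def2-TZVP//B3LYP-D3(BJ)/def2-SVP in the gas phase that comes to 37.7 kcal/mol.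

Where does the path lead? The open form with its double bond and two formal charges stands at its far end. The step has a 9.7 kcal/mol reaction energy in electronic energy between the minima at the two ends of the path at B3LYP-D3(BJ)/def2-SVP in the gas phase. The step has a 17.2 kcal/mol reaction energy in electronic energy between the minima at the two ends of the path at ωB97M-V/def2-TZVP//B3LYP-D3(BJ)/def2-SVP in the gas phase.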